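Let us start with what sits on the reacting atoms in `C/[CH:6]=[CH:8]/[CH:5]=[CH2:1].Fc1ccc(C[CH:7]=[O:3])cc1>>C[C@@H:6]1[CH:8]=[CH:5][CH2:1][O:3][C@H:7]1Cc1ccc(F)cc1`. The chain C6, C8, C5, C1 carries a methyl group on C6 and stops in a bare methylene end at C1. C7 is the aldehyde carbon, double-bonded to O3, and it bears a methylene linked to a para-fluorophenyl ring. Two bonds form, C6-C7 and C1-O3. C7-O3 drops to a single bond, C6-C8 and C5-C1 each drop to a single bond, and C8-C5 rises to a double bond. The product carries a six-membered ring of C6, C8, C5, C1, O3 and C7. The path we take runs through the exo transition state.

As drawn, from left to right, this step is a hetero-Diels-Alder reaction of a diene with a heterodienophile.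

Now, how hard should this be? The forecaster reasoned that the aldehyde would be a poor partner, since it carried only a benzyl-type substituent and no acid was present to polarise it. It reasoned that the methyl group on C6 would help a little and that the mismatch of the partners would remain. The forecaster concluded that this mismatch would govern the height of the barrier. For the whole step, the forecaster reasoned that two pi bonds would be traded for two sigma bonds. It argued that the strong carbon-oxygen double bond would erode the gain. It thought that an eclipsing contact between the methyl and benzyl groups would erode it further, but that premise is mistaken: the two groups are trans on the new ring and sit staggered.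

Before any energy goes on the board, we fix the convention: unless something else is named, barriers are counted from the separated molecules and given in electronic energy, in the gas phase, at ωB97M-V/def2-TZVP//B3LYP-D3(BJ)/def2-SVP. The calculation gives a barrier that comes to 26.2 kcal/mol in electronic energy above the separated molecules at ωB97M-V/def2-TZVP//B3LYP-D3(BJ)/def2-SVP in the gas phase. The blind forecast of 30.0 kcal/mol for the barrier in electronic energy above the separated molecules at ωB97M-V/def2-TZVP//B3LYP-D3(BJ)/def2-SVP in the gas phase proved 3.8 kcal/mol too high.

We now walk through the kinds of energy for this same saddle point. Adding the vibrational ground state, we write a barrier that comes to 28.6 kcal/mol in electronic energy with zero-point energy above the separated molecules at ωB97M-V/def2-TZVP//B3LYP-D3(BJ)/def2-SVP in the gas phase. Beside it goes a barrier that comes to 27.4 kcal/mol in enthalpy above the separated molecules at ωB97M-V/def2-TZVP//B3LYP-D3(BJ)/def2-SVP in the gas phase. The free energy brings a barrier that comes to 42.9 kcal/mol in free energy (harmonic, 1 atm) above the separated molecules at ωB97M-V/def2-TZVP//B3LYP-D3(BJ)/def2-SVP in the gas phase. Treating the soft vibrations differently, we get a barrier that comes to 43.2 kcal/mol in free energy (low modes after Grimme, 1 atm) above the separated molecules at ωB97M-V/def2-TZVP//B3LYP-D3(BJ)/def2-SVP in the gas phase. The standard state of a free energy says at which pressure or concentration each species is counted, and for dissolved species that is a fixed concentration. On that footing we have a barrier that comes to 41.0 kcal/mol in free energy (harmonic, 1 M) above the separated molecules at ωB97M-V/def2-TZVP//B3LYP-D3(BJ)/def2-SVP in the gas phase. With the soft vibrations treated the other way, we have a barrier that comes to 41.3 kcal/mol in free energy (low modes after Grimme, 1 M) above the separated molecules at ωB97M-V/def2-TZVP//B3LYP-D3(BJ)/def2-SVP in the gas phase.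

Now the zero of the count, since the two partners can start apart or as the complex they form. Counted from the complex of the two partners the barrier in electronic energy at B3LYP-D3(BJ)/def2-SVP in the gas phase is 3.3 kcal/mol higher than counted from the separated molecules. One caution: in a basis of this size each partner borrows the other's basis functions once the two are close, which lowers the complex and the transition state by a few kcal/mol against the separated molecules (basis-set superposition). Let us move the zero in our working numbers. The saddle point then carries a barrier that comes to 27.7 kcal/mol in electronic energy above the complex of the two partners at ωB97M-V/def2-TZVP//B3LYP-D3(BJ)/def2-SVP in the gas phase. In free energy we write a barrier that comes to 33.0 kcal/mol in free energy (harmonic, 1 M) above the complex of the two partners at ωB97M-V/def2-TZVP//B3LYP-D3(BJ)/def2-SVP in the gas phase.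

Where does the step lead? The path closes with a reaction energy of -22.9 kcal/mol in electronic energy between the minima at the two ends of the path at B3LYP-D3(BJ)/def2-SVP in the gas phase. We also write a reaction energy of -25.5 kcal/mol in electronic energy between the minima at the two ends of the path at ωB97M-V/def2-TZVP//B3LYP-D3(BJ)/def2-SVP in the gas phase. The two sides, taken apart, show a reaction energy of -26.9 kcal/mol in electronic energy between the separate, relaxed molecules of the two sides at ωB97M-V/def2-TZVP//B3LYP-D3(BJ)/def2-SVP in the gas phase. The blind forecast of -20.0 kcal/mol for the reaction energy in electronic energy between the separate, relaxed molecules of the two sides at ωB97M-V/def2-TZVP//B3LYP-D3(BJ)/def2-SVP in the gas phase proved 6.9 kcal/mol too high.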